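In `FC(F)(F)c1c(C(N(c2[c:7]csc2C(C)C)C[CH:3]=[CH2:4])=O)cn(n1)C>>c12[c:7](csc1C(C)C)[CH2:4][CH:3]CN2C(c1c(nn(c1)C)C(F)(F)F)=O` one bond has to form, C4-C7, and no bond has to break; C4-C3, drawn double in the reactant, drops to a single bond. The drawing shows a six-membered ring closure by an aryl radical on an allyl group. C7 is a carbon of the thiophene ring and carries the open valence. The ring carbon next to it bears the nitrogen, and the ring carbon beyond that, beside sulfur, bears the isopropyl group. The nitrogen holds two further groups: the allyl group, whose methylene is bonded to C3 with C4 as the terminal carbon, and a carbonyl group attached to a methylated pyrazole ring that carries a trifluoromethyl group. The new bond joins C7 to the terminal carbon, so C3 carries the open valence in the product.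

How far apart are C4 and C7 at the saddle point, and how far has C4-C3 stretched there? The reactant has a C4-C3 separation of 1.32 Å at the path's start. The optimised transition state has C4-C7 at 2.33 Å in the transition structure and a C4-C3 distance of 1.35 Å at the transition state. The product shows C4-C7 measuring 1.50 Å at the path's end and a C4-C3 distance of 1.50 Å at the path's end.

How high is the climb to that transition state, and where does the step come out? For the energies, the measure is gas-phase electronic energy, from the minimum at the start of the path. Both energies and geometries were obtained with a neural network potential, OrbMol v2. Closing the C4-C7 bond costs a 4.3 kcal/mol barrier. For the whole step, the calculation reports a reaction energy that comes to -39.7 kcal/mol between the two end minima. The path began from one initial conformer. The potential was fitted to ωB97M-V with def2-TZVPD.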